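`[H]/N=[CH:3]\[NH2:7].N=[C:2]=[O:1]`

The ring of four atoms in which the bonds change at the saddle point, N7, C2, O1 and C3 in that order round the ring, comes from this reaction: `[H]/N=[CH:3]\[NH2:7].N=[C:2]=[O:1]>>[H]/N=[C:2](\[O:1]/[CH:3]=N\[H])[NH2:7]`. A carbon-nitrogen bond forms, a carbon-oxygen bond forms, a carbon-nitrogen bond breaks and a carbon-oxygen double bond becomes a single bond: this step and the other members of its class, steps that start from two molecules, taken from a public data set and computed anew, share this pattern of bonds. Membership goes by the changing bonds and by which of them share an atom, not by what else the molecules bear; the largest member has 10 non-hydrogen atoms.

One molecule is formamidine, `[H]/N=[CH:3]\[NH2:7]`. Its one carbon, C3, carries a hydrogen, a double bond to a nitrogen that bears a hydrogen of its own, and a single bond to the amino nitrogen N7, which bears two hydrogens. The other molecule is isocyanic acid, `N=[C:2]=[O:1]`, a chain of three heavy atoms with C2 in the middle. C2 has a double bond to O1 on one side and a double bond on the other to a nitrogen bearing one hydrogen, and C2 carries no hydrogen. Neither molecule contains a ring and neither carries a formal charge. N7 is the atom that changes carbons: the N7-C3 bond breaks and the N7-C2 bond forms in the same step. O1 makes its new bond to the carbon of the other molecule, where the C3-O1 bond forms, and C2-O1 drops to a single bond. The product is one open chain with O1 as its link between two carbons. C2 now bears the amino group N7, O1 and a doubly bonded nitrogen; C3 now bears O1 in the place of N7.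

One level throughout, B3LYP-D3(BJ)/def2-SVP, geometries and harmonic frequencies included; 298.15 K, ideal gases at 1 atm each; in this class two molecules meet at the saddle point; each barrier is taken from the separated molecules. Three terms lead from the electronic barrier to the free energy of activation: zero-point energy, thermal enthalpy, and minus the temperature times the entropy, each as a change. This step's barrier goes from 44.8 kcal/mol in electronic energy to 58.9 kcal/mol in free energy: by +14.1 kcal/mol. Taken alone the entropy term amounts to +12.9 kcal/mol; joining two freely moving molecules into one unit at the saddle point trades translation and rotation for vibration. 120 steps counted for the class: a median correction of +14.0 kcal/mol, four in five between +11.8 kcal/mol and +15.4 kcal/mol; this step's correction lies inside that range. For a further step of the class: its electronic barrier plus 14.0 kcal/mol, margin 2.2 kcal/mol: enough in at least four of five counted steps. The rule's answer for this step is 58.8 kcal/mol, the calculated barrier 58.9 kcal/mol; they part by 0.1 kcal/mol: inside the margin.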